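Bonds to make and break, from the drawing `CN=[C:7]=[N:5]C.c1coc([C:8](=[O:4])[OH:6])n1>>C/N=[C:7](/[NH:5]C)[O:4][C:8](c1ncco1)=[O:6]`: N5-H6 and C7-O4 are made, and O6-H6 is broken. The step drawn here, read from left to right, is an addition of a carboxylic acid to a carbodiimide over a ring of six, giving the O-acylisourea. On the left stand two molecules. One is the carbodiimide `CN=[C:7]=[N:5]C`, where C7 lies between two nitrogens and is double-bonded to both. Each of those nitrogens carries one methyl group, and N5 is one of them. The other molecule is the acid `[O:4]=[C:8]([OH:6])c1ncco1`. Its carboxyl carbon C8 is attached to a five-membered oxazole ring, at the ring carbon between the ring oxygen and the ring nitrogen. Watch the two oxygens of the acid: O4 is the carbonyl oxygen, double-bonded to C8, and O6 is the hydroxyl oxygen, carrying H6. On the right stands one molecule, `C/N=[C:7](/[NH:5]C)[O:4][C:8](=[O:6])c1ncco1`. In it, C7 has three neighbours: N5, O4 and the other nitrogen, which is double-bonded to C7. N5 carries its methyl group and the former H6, and N5-C7 drops to a single bond. O4 bridges C7 and C8, and O4-C8 drops to a single bond. C8-O6 rises to a double bond, which makes O6 the carbonyl oxygen of the product. One set of geometries, optimised at B3LYP-D3(BJ)/def2-SVP, serves both levels; the comparison is of electronic energies in the gas phase; by reaction energy is meant the difference between the separate, relaxed molecules of the two sides. From B3LYP-D3(BJ)/def2-SVP to B3LYP-D3(BJ)/def2-TZVP this step's reaction energy goes from -21.1 kcal/mol to -14.8 kcal/mol; the shift is +6.3 kcal/mol. For this class (49 counted steps), the shift has a median of +6.5 kcal/mol, eight of ten from +6.1 kcal/mol to +7.3 kcal/mol; among those counted, this step lies inside that span. For a further step in this class, the class's rule gives its reaction energy at B3LYP-D3(BJ)/def2-TZVP as the one at B3LYP-D3(BJ)/def2-SVP plus 6.5 kcal/mol, usually to within 0.8 kcal/mol, as far as that span reaches from the median; the margin tells how well the one level can stand in for the other in this class, not how accurate either is. Worked on this step, -21.1 kcal/mol plus 6.5 kcal/mol makes -14.6 kcal/mol, against -14.8 kcal/mol at B3LYP-D3(BJ)/def2-TZVP; the difference, 0.2 kcal/mol, is inside the margin.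

How often such an estimate holds was counted on some computed cases of the class; for further cases it may hold less often.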